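`COC(=O)[C@H]1[C@H](S(C)(=O)=O)[C@:1]2(C)[N:2]=[N:5][C@H:8]1[N:9]=[N:3]2`

C1-N3 and N9-C8 have to be broken, and every other change is a change of bond order between atoms already linked, in `COC(=O)[C@H]1[C@H](S(C)(=O)=O)[C@:1]2(C)[N:2]=[N:5][C@H:8]1[N:9]=[N:3]2>>COC(=O)[C@H]1[C@H](S(C)(=O)=O)[C:1](C)=[N:2][N:5]=[CH:8]1.[N:9]#[N:3]`. As drawn, from left to right, this step is a retro-Diels-Alder loss of dinitrogen from the bicyclic adduct of an azine and an alkene. The reactant `COC(=O)[C@H]1[C@H](S(C)(=O)=O)[C@:1]2(C)[N:2]=[N:5][C@H:8]1[N:9]=[N:3]2` is a bridged bicycle with C1 and C8 as its bridgeheads. Three bridges join them. One is N2 and N5, linked by a double bond, with N2 on C1 and N5 on C8. Another is N3 and N9, also linked by a double bond, with N3 on C1 and N9 on C8. The third is a pair of saturated carbons, each with one hydrogen: the one on C1 bears a methylsulfonyl group through sulfur, and the one on C8 bears a methyl ester group through its carbonyl carbon. Each of the three rings of the bicycle has six members. C1 carries a methyl group, C8 a hydrogen. The N3-N9 bridge leaves whole as dinitrogen, `[N:9]#[N:3]`, and N3-N9 rises to a triple bond. In what remains, N5-N2 drops to a single bond, C1-N2 rises to a double bond, and so does C8-N5. That gives `COC(=O)[C@H]1[C@H](S(C)(=O)=O)[C:1](C)=[N:2][N:5]=[CH:8]1`, a single six-membered ring in which two carbon-nitrogen double bonds are joined through N5-N2, C1 now bearing its methyl group and C8 its hydrogen on those double bonds. Geometries from B3LYP-D3(BJ)/def2-SVP; on them electronic energies in the gas phase, barriers from the reactant at its lowest located minimum. The barrier of this step: 7.3 kcal/mol at B3LYP-D3(BJ)/def2-SVP; 10.5 kcal/mol at ωB97M-V/def2-TZVP; the move, +3.2 kcal/mol. Eight of ten of the 376 steps of its class computed alike show a move between +2.8 kcal/mol and +3.8 kcal/mol, with a median of +3.3 kcal/mol: this step lies inside that span. The barrier at ωB97M-V/def2-TZVP of a next step computed alike is estimated by its barrier at B3LYP-D3(BJ)/def2-SVP with the class's median added, give or take 0.5 kcal/mol: the sum lay that near in eight of ten or more of the steps counted. Taken as it is, this step's barrier at B3LYP-D3(BJ)/def2-SVP misses the one at ωB97M-V/def2-TZVP by 3.2 kcal/mol; the class's median added gives a sum of 10.6 kcal/mol, 0.1 kcal/mol away: within the allowance. This step belongs to the 376 steps counted.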